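`CN(C)C(=O)[CH:4]=[N+:6]=[N-:5].CS[C:8]#[C:9]C`

Question: how high is the barrier of the step below, and how far does that number differ from one level of theory to another?

The diazo carbon C4 carries a hydrogen and a dimethylamide group and is bonded to N6, which bears the formal positive charge, while the terminal nitrogen N5 bears the formal negative charge. In the alkyne, C8 carries a methylthio group and C9 carries a methyl group. The reaction as drawn is `CN(C)C(=O)[CH:4]=[N+:6]=[N-:5].CS[C:8]#[C:9]C>>CS[C:8]1=[C:9](C)[N:5]=[N:6][C@H:4]1C(=O)N(C)C`. As drawn, from left to right, this step is a 1,3-dipolar cycloaddition of a diazo compound to an alkyne.

Two bonds form, C4-C8 and N5-C9. So C4 joins the carbon bearing sulfur, and N5 joins the carbon bearing the methyl group. C4-N6 drops to a single bond, and the triple bond C8-C9 is drawn as a double bond in the product. The ring of the product holds five atoms: C4, C8, C9, N5 and N6. C4 stays bonded to its hydrogen and its dimethylamide group.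

The saddle point and the minima on both sides were optimised at B3LYP-D3(BJ)/def2-SVP, and the other two levels are single points on those structures. At the saddle point the reacting atoms form a ring of five atoms, and the structure is s-cis: the oxygen of the carbonyl group on C4 lies on the same side of its bond to C4 as the double bond C4-N6.

What does each change of level do to the barrier of this saddle point? How high is the barrier at each level? And what is the energy of the whole step?

For what comes now, energies are given in electronic energy at B3LYP-D3(BJ)/def2-SVP in the gas phase and a barrier is counted from the separated molecules, unless something else is named. Taking the single points in turn, in electronic energy in the gas phase, the change from B3LYP-D3(BJ)/def2-SVP to B3LYP/6-31G(d)//B3LYP-D3(BJ)/def2-SVP raises the barrier, counted from the separated molecules, by 8.8 kcal/mol. For the second single point, in electronic energy in the gas phase, the change from B3LYP-D3(BJ)/def2-SVP to PBE0-D3(BJ)/def2-TZVP//B3LYP-D3(BJ)/def2-SVP raises the barrier, counted from the separated molecules, by 2.6 kcal/mol.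

Now the barriers themselves. Keeping the structures of the saddle point and of the minima on both sides as B3LYP-D3(BJ)/def2-SVP gave them, the barrier in electronic energy above the separated molecules in the gas phase is 14.4 kcal/mol at B3LYP-D3(BJ)/def2-SVP, 23.2 kcal/mol at B3LYP/6-31G(d) and 17.0 kcal/mol at PBE0-D3(BJ)/def2-TZVP.

Last comes the energy of the whole step. On the optimised structures, the calculation yields a reaction energy of -51.8 kcal/mol at B3LYP-D3(BJ)/def2-SVP in the gas phase, in electronic energy, between the separate, relaxed molecules of the two sides. The first single point carries a reaction energy of -44.4 kcal/mol at B3LYP/6-31G(d)//B3LYP-D3(BJ)/def2-SVP in the gas phase, in electronic energy, between the separate, relaxed molecules of the two sides. The second carries a reaction energy of -54.2 kcal/mol at PBE0-D3(BJ)/def2-TZVP//B3LYP-D3(BJ)/def2-SVP in the gas phase, in electronic energy, between the separate, relaxed molecules of the two sides.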